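Notes on this step, for later. What could the forecaster see? No number of the calculation reached it; all it had was the structures, the bonds that change, the level, the medium and what was asked. The step as it stood in front of it: `CC(C)/[CH:6]=[S+:9]/[O-:5].C[Si](C)(C)[C:2]#[CH:4]>>CC(C)[C@H:6]1[S:9][O:5][CH:4]=[C:2]1[Si](C)(C)C`.

As drawn, from left to right, this step is a 1,3-dipolar cycloaddition of a sulfine (a thiocarbonyl oxide) to an alkyne.

Partner A is `CC(C)/[CH:6]=[S+:9]/[O-:5]`, which bears O5, C6 and S9, and partner B is `[CH:4]#[C:2][Si](C)(C)C`, which bears C2 and C4.

Reading the drawing: C6 bears the isopropyl group and a hydrogen, and it is double-bonded to S9. S9 carries the formal plus charge and is joined to O5, which carries the formal minus charge. In partner B, C2 bears the trimethylsilyl group, C4 bears the terminal hydrogen, and a triple bond joins the two. C6-C2 forms and O5-C4 forms, so a ring of five atoms closes: C6, S9, O5, C4, C2. C6-S9 drops to a single bond, and C2-C4 drops to a double bond.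

Now the forecaster's line of thought. The forecaster reasoned that partner A would be a weak dipole and that unactivated partner B would be a sluggish dipolarophile. It reasoned that the intrinsic electronic climb would be a real cost on that account. It also reasoned that bringing two molecules together would add an entropy penalty on top of that electronic cost. The forecaster concluded that these two costs would combine into its barrier in free energy.

On the geometry, the forecaster reasoned that C6 would carry the nucleophilic character of the dipole and that the silyl group would make C2 the better acceptor, but it was probably mistaken on both counts: O5 is more likely the nucleophilic end, and the terminal C4 the better acceptor. It expected O5 to engage C4 at a later stage because oxygen would be the more electronegative and less polarizable end. The forecaster pictured a transition state with the carbon-carbon bond more developed than the carbon-oxygen bond. The trimethylsilyl group on C2 and the isopropyl group on C6 should keep C6-C2 from getting very short. It guessed a length for each forming bond, with O5-C4 the longer of the two.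

The forecaster reasoned that a strongly exergonic change would rule out a late transition state. It judged that partly formed bonds at its distances would mark a central position on the path.

Now the calculation. For everything below, the level is ωB97M-V/def2-TZVP//B3LYP-D3(BJ)/def2-SVP in the gas phase and the energies are given in free energy (low modes after Grimme, 1 M), unless something else is named; a barrier is counted from the separated molecules.

How high is the climb? The electronic part comes out as a barrier of 9.6 kcal/mol in electronic energy above the separated molecules at B3LYP-D3(BJ)/def2-SVP in the gas phase. The barrier in free energy (low modes after Grimme, 1 M) above the separated molecules in the gas phase, always with the saddle point and the minima on both sides as optimised at B3LYP-D3(BJ)/def2-SVP, comes to 22.4 kcal/mol at B3LYP-D3(BJ)/def2-SVP, 26.3 kcal/mol at M06-2X/6-31G(d), 22.0 kcal/mol at PBE0-D3(BJ)/def2-SVP, 27.4 kcal/mol at ωB97X-D/def2-SVP and 33.4 kcal/mol at ωB97M-V/def2-TZVP. The blind forecast of 29.0 kcal/mol for the barrier in free energy (low modes after Grimme, 1 M) above the separated molecules at ωB97M-V/def2-TZVP//B3LYP-D3(BJ)/def2-SVP in the gas phase lies 4.4 kcal/mol under the calculated value.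

The step as a whole has a reaction energy in free energy (low modes after Grimme, 1 M) between the separate, relaxed molecules of the two sides at ωB97M-V/def2-TZVP//B3LYP-D3(BJ)/def2-SVP in the gas phase that comes to -31.6 kcal/mol.

Next, the cost of distorting the partners. The electronic distortion energy of partner A at B3LYP-D3(BJ)/def2-SVP in the gas phase, 11.5 kcal/mol, is larger than that of partner B, 10.2 kcal/mol. Against that stands an electronic interaction energy of -12.0 kcal/mol between the two distorted partners at the transition state at B3LYP-D3(BJ)/def2-SVP in the gas phase. On the frontier orbitals, the gap from the HOMO of partner B to the LUMO of partner A at B3LYP-D3(BJ)/def2-SVP, 5.5 eV, is smaller than the gap from the HOMO of partner A to the LUMO of partner B at B3LYP-D3(BJ)/def2-SVP, 7.1 eV.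

What does a continuum medium do? Going from the gas phase to the SMD (solvation model based on density) continuum model of toluene at B3LYP-D3(BJ)/def2-SVP, in electronic energy, raises the barrier, counted from the separated molecules, by 1.4 kcal/mol. For the other solvent, going from the gas phase to the SMD (solvation model based on density) continuum model of acetonitrile at B3LYP-D3(BJ)/def2-SVP, in electronic energy, raises the barrier, counted from the separated molecules, by 2.3 kcal/mol.

Over to the saddle point itself, which has a single imaginary frequency of 424i cm-1. The path runs in one stage. The reacting atoms form a ring of five atoms there.

The optimised structure has C6-C2 at 2.33 Å at the transition state. The forecast of 2.25 Å for C6-C2 is 0.08 Å shorter than the calculated value and counts as a hit. On the carbon-oxygen side, the same structure has O5-C4 at 2.04 Å. The forecast of 2.35 Å for O5-C4 is 0.31 Å longer than the calculated value. For scale, the path closes with C6-C2 at 1.52 Å at the product end of the path and O5-C4 at 1.35 Å.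

Now the electrons. The bond orders are of Wiberg's kind, in the IAO basis and the charges are IAO charges, at B3LYP-D3(BJ)/def2-SVP. The bond order of C6-C2 at the transition state, 0.32, and that of O5-C4, 0.35, are about the same. The bonds of the starting molecules carry a bond order of 1.37 for C6-S9 at the transition state, a bond order of 2.48 for C2-C4 and a bond order of 1.13 for S9-O5. Of the stretching of the two forming bonds in the imaginary mode, C6-C2 makes up 42%, and of the stretching of the two forming bonds in the imaginary mode, O5-C4 makes up 58%.

How far along is the saddle point, then? C6-C2 has covered 31% of the way to its product bond order at the transition state, and O5-C4 has covered 31% of the way to its product bond order. On average the two forming bonds stand at 31% of their change in bond order. The blind forecast that the transition state would be central does not hold: this is an early transition state.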